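`CO/[CH:1]=[CH:9]/[CH:2]=[CH2:7].C/[CH:4]=[CH:8]/C#N`

Six carbon atoms make up the ring in which the bonds change: C1, C9, C2 and C7 of the diene `C=C/C=C/OC`, and C4 and C8 of its partner `C/C=C/C#N`. With labels the step is `CO/[CH:1]=[CH:9]/[CH:2]=[CH2:7].C/[CH:4]=[CH:8]/C#N>>CO[C@@H:1]1[CH:9]=[CH:2][CH2:7][C@@H:8](C#N)[C@@H:4]1C`.

What do the drawn structures demand? C7-C8 forms and C1-C4 forms, which closes a six-membered carbocycle in the product `CO[C@@H:1]1[CH:9]=[CH:2][CH2:7][C@@H:8](C#N)[C@@H:4]1C`. C7-C2 drops to a single bond, C9-C1 drops to a single bond and C8-C4 drops to a single bond. C2-C9 rises to a double bond. C1 carries the methoxy group, C4 a methyl group and C8 the cyano group. At the saddle point the reacting atoms form a ring of six atoms, and its shape is exo.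

How high is the barrier of this saddle point? A number answers that only once its terms are fixed. Here what follows is electronic energy at ωB97M-V/def2-TZVP on geometries from B3LYP-D3(BJ)/def2-SVP in the gas phase wherever nothing else is named, with each barrier counted from the separated molecules. On these terms the step has a barrier of 21.8 kcal/mol in electronic energy above the separated molecules at ωB97M-V/def2-TZVP//B3LYP-D3(BJ)/def2-SVP in the gas phase.

What do other levels give for the same geometries? Set side by side, with the saddle point and the minima on both sides kept as optimised at B3LYP-D3(BJ)/def2-SVP, the barrier in electronic energy above the separated molecules in the gas phase comes to 16.0 kcal/mol at B3LYP-D3(BJ)/def2-SVP, 21.1 kcal/mol at M06-2X/def2-TZVP, 14.1 kcal/mol at PBE0-D3(BJ)/def2-SVP, 19.8 kcal/mol at ωB97X-D/def2-SVP and 21.8 kcal/mol at ωB97M-V/def2-TZVP.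

How does each level stand against the one that supplied the geometries? For one hybrid functional, in electronic energy in the gas phase, the change from B3LYP-D3(BJ)/def2-SVP to PBE0-D3(BJ)/def2-SVP//B3LYP-D3(BJ)/def2-SVP lowers the barrier, counted from the separated molecules, by 1.8 kcal/mol. For a range-separated one, in electronic energy in the gas phase, the change from B3LYP-D3(BJ)/def2-SVP to ωB97X-D/def2-SVP//B3LYP-D3(BJ)/def2-SVP raises the barrier, counted from the separated molecules, by 3.8 kcal/mol. With the triple-zeta basis, in electronic energy in the gas phase, the change from B3LYP-D3(BJ)/def2-SVP to M06-2X/def2-TZVP//B3LYP-D3(BJ)/def2-SVP raises the barrier, counted from the separated molecules, by 5.2 kcal/mol.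

What does a surrounding medium do to the same saddle point? In the calculation, going from the gas phase to a conductor-like polarizable continuum model of toluene at B3LYP-D3(BJ)/def2-SVP, in electronic energy, moves the barrier, counted from the separated molecules, by 0.6 kcal/mol, which counts as about the same. For the other medium, going from the gas phase to a conductor-like polarizable continuum model of acetonitrile at B3LYP-D3(BJ)/def2-SVP, in electronic energy, raises the barrier, counted from the separated molecules, by 1.1 kcal/mol.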